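Two new bonds have to be made in `Br[C:1](=[CH2:3])[CH:2]=[O:9].C[C:7](c1ccc(F)cc1)=[CH2:6]>>C[C@:7]1(c2ccc(F)cc2)[O:9][CH:2]=[C:1](Br)[CH2:3][CH2:6]1`: C3-C6 and O9-C7. Among the bonds already present, C3-C1, C2-O9 and C6-C7 each drop to a single bond, while C1-C2 rises to a double bond.

As drawn, from left to right, this step is a hetero-Diels-Alder reaction of a heterodiene with an alkene.

What does the product look like? C3 is joined to C6 and O9 to C7, so a ring of six atoms closes, running O9, C2, C1, C3, C6, C7. The bromine stays on C1, and C7 carries the methyl group and the fluorophenyl group.

Where was the path between the two sides located? The saddle point and the minima on both sides were optimised at B3LYP-D3(BJ)/def2-SVP in gas phase. At the saddle point the reacting atoms form a ring of six atoms, and its shape is exo, with methyl as the reference group. Every other level here is a single point on those geometries. Three questions are open for each of them. How high is the barrier? What is the reaction energy? How far does the barrier stand from the one at the geometry's own level?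

Unless the sentence names something else, read every energy as electronic energy at B3LYP-D3(BJ)/def2-SVP in the gas phase and every barrier as measured from the separated molecules.

What do the optimised geometries give at their own level? The calculation finds a barrier of 5.9 kcal/mol in electronic energy above the separated molecules at B3LYP-D3(BJ)/def2-SVP in the gas phase. The step as a whole comes with a -33.5 kcal/mol reaction energy in electronic energy between the separate, relaxed molecules of the two sides at B3LYP-D3(BJ)/def2-SVP in the gas phase.

What happens when only the basis set is exchanged? The first single point keeps the functional and takes another basis set. It yields a barrier of 5.9 kcal/mol in electronic energy above the separated molecules at B3LYP-D3(BJ)/6-31G(d)//B3LYP-D3(BJ)/def2-SVP in the gas phase. For the step as a whole, the same single point has a -33.0 kcal/mol reaction energy in electronic energy between the separate, relaxed molecules of the two sides at B3LYP-D3(BJ)/6-31G(d)//B3LYP-D3(BJ)/def2-SVP in the gas phase. How far apart are the two barriers? From B3LYP-D3(BJ)/def2-SVP to B3LYP-D3(BJ)/6-31G(d)//B3LYP-D3(BJ)/def2-SVP the barrier, counted from the separated molecules, moves by 0.0 kcal/mol: the two values count as about the same; both barriers are in electronic energy in the gas phase.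

What if the functional is exchanged and that basis set stays? The second single point brings a barrier of 10.7 kcal/mol in electronic energy above the separated molecules at M06-2X/6-31G(d)//B3LYP-D3(BJ)/def2-SVP in the gas phase. The two sides of the step now stand at a -39.5 kcal/mol reaction energy in electronic energy between the separate, relaxed molecules of the two sides at M06-2X/6-31G(d)//B3LYP-D3(BJ)/def2-SVP in the gas phase. And the shift for this pair of levels? From B3LYP-D3(BJ)/def2-SVP to M06-2X/6-31G(d)//B3LYP-D3(BJ)/def2-SVP the barrier, counted from the separated molecules, rises by 4.8 kcal/mol; both barriers are in electronic energy in the gas phase.

One single point remains, and it has a functional and a basis set of its own. Its barrier is a barrier of 8.1 kcal/mol in electronic energy above the separated molecules at PBE0-D3(BJ)/def2-TZVP//B3LYP-D3(BJ)/def2-SVP in the gas phase. The step as a whole carries a -36.2 kcal/mol reaction energy in electronic energy between the separate, relaxed molecules of the two sides at PBE0-D3(BJ)/def2-TZVP//B3LYP-D3(BJ)/def2-SVP in the gas phase. What is the shift here? From B3LYP-D3(BJ)/def2-SVP to PBE0-D3(BJ)/def2-TZVP//B3LYP-D3(BJ)/def2-SVP the barrier, counted from the separated molecules, rises by 2.2 kcal/mol; both barriers are in electronic energy in the gas phase.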